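Take `C[C:5](=[S:3])[O:9][c:1]1ccc(F)cc1>>C[C:5]([S:3][c:1]1ccc(F)cc1)=[O:9]` and name the bonds that have to be made and broken: C1-S3 forms and C1-O9 breaks. As drawn, from left to right, this step is a 1,3 shift of an aryl group from oxygen to sulfur in O-aryl thiono compounds. Start with the reactant, `C[C:5](=[S:3])[O:9][c:1]1ccc(F)cc1`. What does C5 carry? It bears a methyl group, a double bond to S3 and a single bond to O9. And what does O9 carry? Its second bond runs to C1, a carbon of a six-membered benzene ring. C1 has no hydrogen, and the ring carbon opposite it, para to C1, bears the fluorine. Where does S3 stand relative to C1? S3 is a terminal atom with C5 as its one neighbour, and the chain S3, C5, O9, C1 puts it three bonds from C1 as drawn. O9 and S3, the two atoms at issue for C1, are thus both bonded to C5 in the reactant. What is new in the product, `C[C:5](=[O:9])[S:3][c:1]1ccc(F)cc1`? C1 now bears S3 in place of O9, S3 is bonded to C1 and C5, and O9 is a terminal oxygen on C5. C5-S3 drops to a single bond, and O9-C5 rises to a double bond. One level throughout, B3LYP-D3(BJ)/def2-SVP, geometries and harmonic frequencies included; 298.15 K, an ideal gas at 1 atm; in this class one molecule passes through the saddle point; each barrier is taken from the reactant at its lowest located minimum. The Gibbs free energy of activation is the electronic barrier plus the changes in zero-point energy and thermal enthalpy, plus the entropy term, which is minus the temperature times the change in entropy. A correction of -1.3 kcal/mol leads from this step's barrier of 42.8 kcal/mol in electronic energy to 41.5 kcal/mol in free energy. A median correction of -1.1 kcal/mol comes from 253 counted steps of the class; the range -1.8 kcal/mol to -0.4 kcal/mol covers four of five; the step told here lies inside that range. Once 1.1 kcal/mol was taken off, the electronic barrier came within the margin, 0.7 kcal/mol, of the barrier in free energy in at least four of five counted steps; estimate a further step likewise. 42.8 kcal/mol less 1.1 kcal/mol leaves 41.7 kcal/mol; computed: 41.5 kcal/mol; the gap, 0.2 kcal/mol, lies inside the margin.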